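How high is the barrier when one aromatic ring swings past another? I start on paper with the first drawing, `[c:5]1([cH:4]c(NC(=O)[C@@H]2C[C@@H](CCC2)NC(=O)C)nc[c:1]1Cl)-[c:8]1[n:7](c(C)n[cH:6]1)[CH3:3]`, compound P, where a pyridine ring carries a five-membered imidazole ring through the C8-C5 bond. The second drawing is `[cH:11]1[c:15](-[c:10]2[c:16](ccc[cH:13]2)Cl)[c:9](c(nc1-c1nc2c([nH]1)cccc2)/N=C/c1ccccc1)[C:14]#N`, compound Q, where a pyridine ring carries a benzene ring through the C15-C10 bond. In each the step is a turn around the bond between two aromatic rings, through the plane. Both axes begin at a pyridine carbon, and both molecules hold a chlorine on a ring carbon beside the axis. A neural network potential named OrbMol v2 provided both geometries and energies. The differences at the moving part come next: the partner ring is five-membered in compound P and six-membered in compound Q, and the chlorine sits on the pyridine ring in compound P but on the benzene ring in compound Q. Note to self: read the atoms flanking each axis first, then follow which one faces which.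

Compound P goes first. Around C8-C5 of compound P, C1 bears a chlorine, C4 bears a hydrogen, N7 bears a methyl group and C6 bears a hydrogen. Going through the plane brings N7 of compound P past C4 and C6 past C1. Where N7 of compound P passes C4, the nearest approach is H3···H4 at 1.98 Å. At the saddle point the angle between the two ring planes of compound P comes to 0°; it is about 40° before the turn and about 40° after the turn. The potential stands in for ωB97M-V with def2-TZVPD.

Now the second drawing, read in the same order. Next to the axis of compound Q, C11 bears a hydrogen, C9 bears a cyano group, C13 bears a hydrogen and C16 bears a chlorine. At the transition state C9 of compound Q faces C13 and C11 faces C16. Where C9 of compound Q passes C13, the nearest approach is C14···H13 at 2.05 Å. The twist about C15-C10 of compound Q is about 65° before the turn, 0° in the transition structure and about 60° after the turn.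

Energies come last in my notes. Barriers count from the starting minimum, as gas-phase electronic energy. The calculation yields a 4.4 kcal/mol barrier for compound P and a saddle point 13.5 kcal/mol above the start for compound Q. A single starting conformer stands behind each barrier. The end minus the start of compound P is 0.1 kcal/mol, too little to call one the lower. Each molecule has a single computed saddle point here, and more may exist. The end minus the start of compound Q is 0.1 kcal/mol, too little to call one the lower. Compound P passes over a barrier 9.1 kcal/mol lower than that of compound Q. The rest of each drawing still counts: compound P ends in a cyclohexane ring bearing an acetylamino group, and compound Q carries a benzimidazole ring and an imine with a phenyl group. The molecules differ in more than the groups beside the axis.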